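`C/[CH:3]=[N+:5](/C)[O-:1].CCC[C:7]#[N:4]>>CCC[C:7]1=[N:4][C@@H:3](C)[N:5](C)[O:1]1`

`C/[CH:3]=[N+:5](/C)[O-:1].C1COC([C:7]#[N:4])O1>>C[C@H:3]1[N:5](C)[O:1][C:7](C2OCCO2)=[N:4]1`

The two reactions drawn here belong to one class: read from left to right, each is a 1,3-dipolar cycloaddition of a nitrone to a cyano group.

The single change between the two structures is the group on C7: the propyl member carries a propyl chain there, and the 1,3-dioxolan-2-yl member carries a 1,3-dioxolan-2-yl ring, attached through the carbon that stands between the two ring oxygens. The nitrone is the same in both members. Its C3 bears a methyl group and a hydrogen and is doubly bonded to N5, which bears a methyl group and O1; N5 has the formal positive charge and O1 the formal negative one. In the partner, C7 is triply bonded to N4, and this is the cyano group of the class. In each reaction two bonds form, C3-N4 and O1-C7. C3-N5 drops to a single bond, N4-C7 drops to a double bond, and no bond is drawn as breaking. C7, the atom bearing the changed group, thus gains a bond, while the bonds within the group are drawn unchanged. Each product is a neutral five-membered ring of O1, N5, C3, N4 and C7, with a double bond between N4 and C7 and the propyl chain or the dioxolane ring on C7.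

A gap is called only where it is larger than 1.0 kcal/mol; the barriers are told in electronic energy, all of them at B3LYP-D3(BJ)/def2-SVP; one set of geometries, from the gas phase, serves both media; both members' barriers are counted from the separated molecules. The propyl member comes to a barrier of 10.0 kcal/mol in the gas phase, the 1,3-dioxolan-2-yl member to one of 6.4 kcal/mol; the gap is 3.6 kcal/mol, and the lower barrier is the 1,3-dioxolan-2-yl member's. In a conductor-like polarizable continuum model of toluene one finds a barrier of 13.0 kcal/mol for the propyl member and of 8.9 kcal/mol for the 1,3-dioxolan-2-yl member; the gap is 4.1 kcal/mol, and the lower barrier is the 1,3-dioxolan-2-yl member's. The change from the gas phase to the conductor-like model of toluene moves the propyl member's barrier by +3.0 kcal/mol and the 1,3-dioxolan-2-yl member's by +2.5 kcal/mol; the 1,3-dioxolan-2-yl member's barrier less the propyl member's makes a gap of -3.6 kcal/mol before the change and of -4.1 kcal/mol after, a move of 0.5 kcal/mol. Among 36 counted pairs that 31 reactions of the class form, 2.2 kcal/mol is the median size of a barrier's move and 0.5 kcal/mol that of a gap's; eight of ten gaps move by 1.5 kcal/mol or less; of the 26 pairs whose gap is called in the gas phase, the order is kept in the conductor-like model of toluene by 23, turned round by none and too close to call for 3; this pair is among those counted. Where a further pair of the class comes in, the estimate of the gap in the conductor-like model of toluene is the gap in the gas phase, to within 1.5 kcal/mol in eight cases of ten; against a gap's 0.5 kcal/mol, a barrier's own median move is 2.2 kcal/mol: twice as much or more; these numbers are on the change of medium alone, not on how true the continuum model is. This pair's gap moves by 0.5 kcal/mol, within the 1.5 kcal/mol that eight of ten keep; the order of the two holds, with the 1,3-dioxolan-2-yl member the lower in the gas phase as in the conductor-like model of toluene.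

How often such an estimate holds was counted on some computed cases of the class; for further cases it may hold less often.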